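Picture what the forecaster had to work with: the drawn structures, the list of bonds that change, and nothing computed at all. No length, no bond order, no energy. Here is the step, with labels on the reacting atoms: `C[C@@H:7](O)[CH2:3][CH:9]=O>>C[CH2:7]O.O=[C:9]=[CH2:3]`. The reactant is `C[C@@H](O)CC=O`, and the product side holds `CCO` and `C=C=O`.

What can you read off the drawing and the list of bonds that change? H9 sits on the aldehyde carbon C9 in the reactant and on C3 in the product. H3 sits on C3 in the reactant and on C7 in the product. C7 carries the hydroxyl group and a methyl group. Between the two drawings C7-H3 forms, C3-H9 forms, C3-H3 breaks, C9-H9 breaks and C7-C3 breaks.

How did the forecaster get from there to a barrier? The forecaster reasoned that each hydrogen shifts between neighbouring carbons and that so many bond changes in a closed-shell molecule would demand severe distortion. It thought that no group present would pay much of that cost back. The hydroxyl and methyl groups on C7 were expected to help only marginally. The forecaster argued that the carbonyl group might spread charge at C3 but that the penalty of three-centre hydrogen bridges would outweigh this. A very high barrier was therefore expected.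

And the look of the saddle point? The forecaster judged that the products would lie well above the reactant. It reasoned that such a heavily reorganising step should have a late transition state. Both new bonds to hydrogen were expected to be fairly short there, with the C3-H9 distance guessed slightly below the C7-H3 distance.

The saddle point and the energies at B97-D3/def2-mSVP are those of the data set of Grambow, Pattanaik and Green: electronic energies in the gas phase, each side as the set optimised it, the molecules of a side together as one complex. The set checked that the motion of the imaginary mode fits the bonds that change and reports no path followed down from the saddle point. Bond orders (Wiberg, IAO basis) and IAO charges are ours, at B3LYP-D3(BJ)/def2-SVP on the set's geometries, as is any energy named at that level.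

Take the geometry before anything else. For the hydrogen that ends up on the carbinol carbon, the optimised saddle point has C7-H3 at 1.18 Å at the transition state, beside C7-H3 at 1.10 Å in the products' complex. The blind forecast of 1.35 Å for C7-H3 at the transition state came out 0.17 Å too long. The bond that H3 gives up appears as C3-H3 at 1.56 Å.

What about the other hydrogen? The same structure shows C3-H9 at 1.68 Å, and its old bond is C9-H9 at 1.20 Å. For this length, the forecast of 1.30 Å for C3-H9 came out 0.38 Å too short.

The carbon skeleton comes next. In the calculation you find C7-C3 at 1.54 Å in the reactant and C7-C3 at 2.70 Å at the transition state.

How high is all this? The computed climb is a barrier above the reactant that comes to 77.4 kcal/mol. On that height, the blind forecast of 80.0 kcal/mol for the barrier came out 2.6 kcal/mol too high. The step comes with a 13.9 kcal/mol reaction energy. For the way back you have a 63.6 kcal/mol reverse barrier above the products' complex.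

Now, how far has each bond come in the one picture at the saddle point? For the H3 pair: C7-H3 has made 77% of its change in bond order at the transition state, and C3-H3 has made 77% of its change in bond order. For the H9 pair: C3-H9 has made 23% of its change in bond order, and C9-H9 has made 30% of its change in bond order. C7-C3 has made 89% of its change in bond order. Setting the two new bonds side by side, C7-H3 is further along than C3-H9 at the transition state. Over all five, the several forming and breaking bonds have made 59% of their change in bond order on average at the transition state. Where does that place the saddle point between the two sides? The blind forecast that the transition state would be late does not hold: the transition state is central. A second calculation, at the more reliable ωB97M-V/def2-TZVP//B3LYP-D3(BJ)/def2-SVP, gives this step a forward barrier of 93.2 kcal/mol and a reaction energy of +21.8 kcal/mol.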